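`CC(C)/[CH:5]=[S+:1]/[O-:4].COC(=O)OC[C:3]#[CH:8]`

Reading the drawn structures: C5 carries an isopropyl group and a hydrogen and is double-bonded to the formally positive S1, which bears the formally negative O4. On the alkyne, C8 carries only a hydrogen, and C3 carries a methylene that links it to the methyl carbonate group. The whole step as drawn: `CC(C)/[CH:5]=[S+:1]/[O-:4].COC(=O)OC[C:3]#[CH:8]>>COC(=O)OC[C:3]1=[CH:8][O:4][S:1][C@H:5]1C(C)C`. As drawn, from left to right, this step is a 1,3-dipolar cycloaddition of a sulfine (a thiocarbonyl oxide) to an alkyne. C5-C3 and O4-C8 form, and C3, C8, O4, S1 and C5 close into a ring of five atoms. C5-S1 drops to a single bond, and the triple bond C3-C8 drops to a double bond. At the saddle point the reacting atoms form a ring of five atoms.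

From the structures the forecaster reasoned that a sulfine is a weak dipole and an unactivated terminal alkyne a poor partner. The isopropyl group on C5 was thought to raise the barrier slightly. Such a pair should face a barrier above those of activated partners. The forecaster argued that two new sigma bonds at the cost of two pi bonds should make the step strongly exothermic. It reasoned that relief of the dipole's charge separation should add to this, while the sulfur-oxygen single bond and the ring should hold the gain back somewhat.

So how high is the climb? What follows is electronic energy at ωB97M-V/def2-TZVP on geometries from B3LYP-D3(BJ)/def2-SVP in the gas phase wherever nothing else is named, with each barrier counted from the separated molecules. The calculation puts the saddle point at a barrier of 21.1 kcal/mol in electronic energy above the separated molecules at ωB97M-V/def2-TZVP//B3LYP-D3(BJ)/def2-SVP in the gas phase. The blind forecast of 19.0 kcal/mol for the barrier in electronic energy above the separated molecules at ωB97M-V/def2-TZVP//B3LYP-D3(BJ)/def2-SVP in the gas phase came out 2.1 kcal/mol too low.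

That is the bare electronic number, and the other kinds of energy come next. First comes a barrier of 22.4 kcal/mol in electronic energy with zero-point energy above the separated molecules at ωB97M-V/def2-TZVP//B3LYP-D3(BJ)/def2-SVP in the gas phase. Enthalpy brings a barrier of 21.9 kcal/mol in enthalpy above the separated molecules at ωB97M-V/def2-TZVP//B3LYP-D3(BJ)/def2-SVP in the gas phase. The free energy stands at a barrier of 35.7 kcal/mol in free energy (harmonic, 1 atm) above the separated molecules at ωB97M-V/def2-TZVP//B3LYP-D3(BJ)/def2-SVP in the gas phase. The low-mode treatment brings a barrier of 36.6 kcal/mol in free energy (low modes after Grimme, 1 atm) above the separated molecules at ωB97M-V/def2-TZVP//B3LYP-D3(BJ)/def2-SVP in the gas phase. For dissolved molecules, the standard state of a free energy is a solute at unit molar concentration rather than a gas at a fixed pressure. On that footing the harmonic treatment gives a barrier of 33.8 kcal/mol in free energy (harmonic, 1 M) above the separated molecules at ωB97M-V/def2-TZVP//B3LYP-D3(BJ)/def2-SVP in the gas phase. The low-mode treatment then gives a barrier of 34.7 kcal/mol in free energy (low modes after Grimme, 1 M) above the separated molecules at ωB97M-V/def2-TZVP//B3LYP-D3(BJ)/def2-SVP in the gas phase.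

Now the same geometries under other levels: the barrier in electronic energy above the separated molecules in the gas phase, always with the saddle point and the minima on both sides as optimised at B3LYP-D3(BJ)/def2-SVP, comes to 9.7 kcal/mol at B3LYP-D3(BJ)/def2-SVP, 13.9 kcal/mol at M06-2X/6-31G(d), 14.8 kcal/mol at ωB97X-D/def2-SVP, 23.7 kcal/mol at ωB97X-D/def2-TZVP and 21.1 kcal/mol at ωB97M-V/def2-TZVP. Taken one at a time, going from B3LYP-D3(BJ)/def2-SVP to M06-2X/6-31G(d)//B3LYP-D3(BJ)/def2-SVP, in electronic energy in the gas phase, raises the barrier, counted from the separated molecules, by 4.2 kcal/mol. Next, going from B3LYP-D3(BJ)/def2-SVP to ωB97X-D/def2-SVP//B3LYP-D3(BJ)/def2-SVP, in electronic energy in the gas phase, raises the barrier, counted from the separated molecules, by 5.0 kcal/mol. And going from B3LYP-D3(BJ)/def2-SVP to ωB97X-D/def2-TZVP//B3LYP-D3(BJ)/def2-SVP, in electronic energy in the gas phase, raises the barrier, counted from the separated molecules, by 14.0 kcal/mol.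

Solvent comes in last. For the first solvent, going from the gas phase to a conductor-like polarizable continuum model of acetonitrile at B3LYP-D3(BJ)/def2-SVP, in electronic energy, raises the barrier, counted from the separated molecules, by 3.2 kcal/mol, and going from the gas phase to the SMD (solvation model based on density) continuum model of acetonitrile at B3LYP-D3(BJ)/def2-SVP, in electronic energy, raises the barrier, counted from the separated molecules, by 2.9 kcal/mol. For the second, going from the gas phase to a conductor-like polarizable continuum model of toluene at B3LYP-D3(BJ)/def2-SVP, in electronic energy, raises the barrier, counted from the separated molecules, by 1.8 kcal/mol, and going from the gas phase to the SMD (solvation model based on density) continuum model of toluene at B3LYP-D3(BJ)/def2-SVP, in electronic energy, raises the barrier, counted from the separated molecules, by 2.2 kcal/mol.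

Where does the step lead? The path ends with a reaction energy in electronic energy between the minima at the two ends of the path at ωB97M-V/def2-TZVP//B3LYP-D3(BJ)/def2-SVP in the gas phase that comes to -48.2 kcal/mol. The calculation also holds a reaction energy in electronic energy between the minima at the two ends of the path at B3LYP-D3(BJ)/def2-SVP in the gas phase that comes to -57.8 kcal/mol. Beside these stands a reaction energy in electronic energy between the separate, relaxed molecules of the two sides at ωB97M-V/def2-TZVP//B3LYP-D3(BJ)/def2-SVP in the gas phase that comes to -56.6 kcal/mol. The blind forecast of -33.0 kcal/mol for the reaction energy in electronic energy between the separate, relaxed molecules of the two sides at ωB97M-V/def2-TZVP//B3LYP-D3(BJ)/def2-SVP in the gas phase came out 23.6 kcal/mol too high.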